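In `COC[C@H]1[C@H](C(=O)OC)[C@H:5]2[CH:7]=[CH:4][C@@H:9]1[C:1](=O)[O:6]2>>O=[C:1]=[O:6].COC[C@H]1[C@H](C(=O)OC)[CH:5]=[CH:7][CH:4]=[CH:9]1`, the bonds that have to break are C9-C1 and C5-O6, and the set of bonds to be made between atoms that start apart is empty. The step drawn here, read from left to right, is a retro-Diels-Alder loss of carbon dioxide from the bicyclic adduct of a 2-pyrone and an alkene.

What is the starting molecule? It is a bicyclic lactone with two bridgehead carbons, C5 and C9, joined by three bridges of two atoms each. One bridge is the carbon-carbon double bond between C4 and C7. The second is the lactone unit, C1 and O6, where C1 also carries the carbonyl oxygen. The third is a pair of saturated ring carbons without labels.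

What sits at the two bridgeheads? C5 carries O6, C7, one hydrogen and the saturated ring carbon that bears the methyl ester group. C9 carries C1, C4, one hydrogen and the saturated ring carbon that bears the methoxymethyl group.

What becomes of the lactone bridge? It leaves as carbon dioxide, and O6-C1 rises to a double bond.

What is new in the ring that remains? C9-C4 rises to a double bond, C7-C5 rises to a double bond, and C4-C7 drops to a single bond. The result is a six-membered carbon ring with two double bonds, `COC[C@@H]1[CH:9]=[CH:4][CH:7]=[CH:5][C@H]1C(=O)OC`. C5 and C9 now each bear one hydrogen and two ring neighbours.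

Geometries from B3LYP-D3(BJ)/def2-SVP; on them electronic energies in the gas phase, barriers from the reactant at its lowest located minimum. This step's barrier reads 30.8 kcal/mol at B3LYP-D3(BJ)/def2-SVP and 28.5 kcal/mol at B3LYP-D3(BJ)/def2-TZVP, a move by -2.3 kcal/mol. Over 244 steps of the class, computed alike, that change has a median of -2.4 kcal/mol; its middle eight tenths run from -3.0 kcal/mol to -1.9 kcal/mol: this step lies inside that span. The barrier at B3LYP-D3(BJ)/def2-TZVP of a next step computed alike is estimated by its barrier at B3LYP-D3(BJ)/def2-SVP with the class's median added, give or take 0.6 kcal/mol: eight of ten or more of the counted steps lay inside. If nothing is added, this step's barrier at B3LYP-D3(BJ)/def2-SVP is 2.3 kcal/mol off the one at B3LYP-D3(BJ)/def2-TZVP; adding the median gives 28.4 kcal/mol and leaves 0.1 kcal/mol: within the allowance. This step is one of the 244 steps counted. On the same geometries the more reliable ωB97M-V/def2-TZVP gives this step a barrier of 37.6 kcal/mol.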